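How high is the barrier to pulling the carbonyl bridge out of this bicyclic ketone?

The step as drawn is `CO[C:9]1=[C:2](COC(C)=O)[C@H:6]2CC[C@@H:4]1[C:3]2=[O:8]>>CO[C:9]1=[CH:4]CC[CH:6]=[C:2]1COC(C)=O.[C-:3]#[O+:8]`. As drawn, from left to right, this step is a cheletropic loss of carbon monoxide from a cyclic ketone to a diene.

What has to change? The ketone is bicyclic: a six-membered ring spanned by a one-carbon carbonyl bridge. C3 carries O8 and is joined to C6 and C4. Both C6-C3 and C4-C3 break, and C3 leaves with O8. In the ring, C2-C9 drops to a single bond, while C6-C2 and C9-C4 each rise to a double bond; in the departing bridge, C3-O8 rises to a triple bond.

Are the two ends of the bridge alike? C4 is bonded to C9, which bears the methoxy group. C6 is bonded to C2, which bears the acetoxymethyl group. The drawing therefore has two different ends, and the question is how each bond behaves on the way to the saddle point.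

How long are the two bonds at the outset? The optimised structure has C6-C3 at 1.54 Å at the reactant end of the path and C4-C3 at 1.55 Å.

And at the saddle point? The calculation places C6-C3 at 2.01 Å and C4-C3 at 2.15 Å at the transition state.

How far has each bond gone in electronic terms? The bond orders are of Wiberg's kind, in the IAO basis and the charges are IAO charges, at B3LYP-D3(BJ)/def2-SVP. The two bridge bonds appear there as C6-C3 with a bond order of 0.45 at the transition state and C4-C3 with a bond order of 0.37. C6-C3 has made 52% of its change in bond order, and C4-C3 has made 59% of its change in bond order.

What has happened in the ring by then? Its three bonds stand as C6-C2 with a bond order of 1.34, C9-C4 with a bond order of 1.35 and C2-C9 with a bond order of 1.29.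

What of the departing carbon? Its link to oxygen appears as C3-O8 with a bond order of 2.19. At C3 itself, the calculation has a charge of 0.40 e on C3 at the reactant end of the path and a charge of 0.19 e on C3 at the transition state.

What motion carries the molecule across? The saddle point has a single imaginary frequency of 505i cm-1, and of the stretching of the two breaking bonds in the imaginary mode, C6-C3 makes up 66%.

Does the path pass through any halt? Along the path the bonds change in one stage, with a synchronicity of 0.94 at the transition state.

Where does the saddle point lie between the two ends? The saddle point is central.

That leaves the energies. The setting, unless another is named: electronic energy, ωB97M-V/def2-TZVP//B3LYP-D3(BJ)/def2-SVP, the gas phase, with a barrier measured from the minimum at the reactant end of the path. The climb comes out as a 35.4 kcal/mol barrier at ωB97M-V/def2-TZVP//B3LYP-D3(BJ)/def2-SVP in the gas phase, in electronic energy, above the minimum at the reactant end of the path.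

Where does the step end? The calculation gives a reaction energy of 2.0 kcal/mol at ωB97M-V/def2-TZVP//B3LYP-D3(BJ)/def2-SVP in the gas phase, in electronic energy, between the minima at the two ends of the path.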